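I start from the drawing: `COC(=O)[C:5]1=[CH:9][C@@H:3]2[C@@H](C=O)C[C@H:4]1[O:2][C:1]2=O>>COC(=O)[C:5]1=[CH:4]C[C@H](C=O)[CH:3]=[CH:9]1.O=[C:1]=[O:2]`.

I read the groups off the reactant. C5 carries the methyl ester group. C9 is joined to C5 by the ring double bond and bears one hydrogen. C3 stands next to C9 and holds C1, the carbonyl carbon of the lactone bridge. The neighbour of C3 on its other side carries the aldehyde group. C4 holds O2, the ring oxygen of that bridge, and its other neighbours are C5 and a methylene carbon. The carbon ring of the reactant has six atoms. The lactone bridge spans it with two atoms.

Now the changes. Two bonds break: C3-C1 and C4-O2. C1 and O2 leave as one unit, carbon dioxide. O2-C1 rises to a double bond. The six-membered carbon ring stays. In that ring C3-C9 rises to a double bond, C5-C4 rises to a double bond and C9-C5 drops to a single bond. The ester group stays on C5. The aldehyde group stays on its carbon. I have a chain of four carbons now: C3, C9, C5, C4. Both bonds that break sit at the ends of that chain.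

The step drawn here, read from left to right, is a retro-Diels-Alder loss of carbon dioxide from the bicyclic adduct of a 2-pyrone and an alkene.

I want heights and lengths along the path, and I fix the terms for them. What follows is electronic energy at B3LYP-D3(BJ)/def2-SVP in the gas phase, with each barrier counted from the minimum at the reactant end of the path, wherever nothing else is named. The bond orders are of Wiberg's kind, in the IAO basis and the charges are IAO charges.

I take C3-C1 and C4-O2 and read them off. 4% into the stretch of the path in which the bonds change, the electronic energy at B3LYP-D3(BJ)/def2-SVP in the gas phase stands at 9.0 kcal/mol above the minimum at the reactant end of the path; C3-C1 is 1.55 Å long (bond order 0.90), C4-O2 is 1.63 Å long (0.80).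

How high is the top of the climb? The calculation gives a 31.1 kcal/mol barrier in electronic energy above the minimum at the reactant end of the path at B3LYP-D3(BJ)/def2-SVP in the gas phase. Beside it stands a 37.5 kcal/mol barrier in electronic energy above the minimum at the reactant end of the path at ωB97M-V/def2-TZVP//B3LYP-D3(BJ)/def2-SVP in the gas phase.

Where does the transition state lie? The transition state is reached at 52% of the stretch of the path in which the bonds change. Judged by how far the bond changes have come at the transition state, 55% on average (under 40% early, over 60% late), the transition state is central; the per cent of the stretch says where it lies on the way, which is another measure. The path has a single stage.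

Which of C4-O2 and C3-C1 stands further along at the transition state? At the transition state, C4-O2 is further along than C3-C1.

Do the two bonds change together or one after the other? Along the path C3-C1 lags behind C4-O2. I want a place on the path for each bond. C4-O2 is half changed at 40% of the stretch of the path in which the bonds change, and C3-C1 is half changed at 57% of that stretch.

I return to C3-C1 and C4-O2. 100% into the stretch of the path in which the bonds change, the electronic energy at B3LYP-D3(BJ)/def2-SVP in the gas phase stands at 9.3 kcal/mol above the minimum at the reactant end of the path; C3-C1 is 2.41 Å long (bond order 0.07), C4-O2 is 2.45 Å long (0.02).

From the point at 100% of that stretch the energy has 18.7 kcal/mol yet to fall to the minimum at the product end of the path. The step has a -9.4 kcal/mol reaction energy in electronic energy between the minima at the two ends of the path at B3LYP-D3(BJ)/def2-SVP in the gas phase.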